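How far along its path does the saddle point of this ketene step lie, and where does that stand among steps of its kind?

Begin with what the drawing offers, the groups on and beside the reacting atoms: `CC(C(C)C)=[C:4]=[O:2].CO[C:6](C)=[C:3]=O>>CO[C@@:6]1(C)/[C:4](=C(/C)C(C)C)[O:2][C:3]1=O`. Take the ketene on the left, `CC(C(C)C)=[C:4]=[O:2]`. Its oxygen is O2 and its carbonyl carbon is C4. C4 carries O2 on one side and, on the other, a double bond to an unlabelled carbon, and that unlabelled carbon holds a methyl group and an isopropyl group. Those two groups therefore sit one atom away from C4, beside the reacting atom and not on it. Now take the ketene on the right, `CO[C:6](C)=[C:3]=O`. Its carbonyl carbon is C3, which holds an unlabelled oxygen and a double bond to C6. Here the groups sit directly on a reacting atom: C6 carries a methoxy group and a methyl group. O2 and C3 carry nothing beyond the atoms of their own ketene units.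

As drawn, from left to right, this step is a [2+2] cycloaddition of two ketenes to a 4-alkylidene beta-lactone (the diketene type).

Read across to the product, `CO[C@@:6]1(C)/[C:4](=C(/C)C(C)C)[O:2][C:3]1=O`, and account for each bond. C6-C4 forms: the substituted end of the right-hand ketene joins the carbonyl carbon of the left-hand one. C3-O2 forms: the oxygen of the left-hand ketene joins the carbonyl carbon of the right-hand one. These are the two new bonds of the step. C6-C3 drops to a single bond, and C4-O2 drops to a single bond.

The product as drawn has a four-membered ring, with three carbons and one oxygen in it. Walk round that ring and you pass C6, C4, O2 and C3, and then return to C6. O2 now stands between C4 and C3 as the ring oxygen. C3 keeps its unlabelled oxygen as a carbonyl group on the ring. C4 keeps its double bond to the carbon with the methyl and isopropyl groups, and that double bond now lies outside the ring, which makes it the alkylidene unit of the product. C6 now holds four different groups: the methoxy group, the methyl group, C3 and C4.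

A bond's progress is the share made of its change in Wiberg bond order from end to end of the path; the energies, electronic, in the gas phase, at B3LYP-D3(BJ)/def2-SVP, count from the complex of the two partners. 19.8 kcal/mol is the barrier, -37.0 kcal/mol the reaction energy. The saddle point has C6-C4 at 2.15 Å (bond order 0.30) and C3-O2 at 2.18 Å (bond order 0.18). 24%: so far, on the mean, the two forming bonds have come at the saddle point; over 251 steps of the class, computed alike, the median is 33%, and the middle eight tenths run from 26% to 44%: this step lies under the lower end of that span. Halved at the median of their reaction energies, -30.8 kcal/mol, these steps show a median of 28% at the saddle points of the more downhill half and of 39% in the other half: in this class the bonds have come less far at the saddle points of the more downhill steps; this step is of the more downhill half. Three classes computed alike, in the order of their median reaction energies, each with that median and with the median of how far the bonds have come at its saddle points: 410 steps of the kind a 1,3-dipolar cycloaddition of a nitrile sulfide to an alkene: -33.6 kcal/mol, 27%; this step's own class, 251 steps: -30.8 kcal/mol, 33%; 382 steps of the kind an azide-tetrazole ring closure: +0.9 kcal/mol, 36%. Of every 100 steps of this step's class 97 have the bond in C6-C4's place further along at the saddle point, 0 the one in C3-O2's place, and in 3 the two are level or no call can be made; for this step no call can be made. Within 11 points of the median of this step's class: there lie eight of ten or more of its steps, and so much a next step of the class has to allow for; less far the more downhill that next step is. At the more reliable ωB97M-V/def2-TZVP the median reaction energy for the 1,3-dipolar cycloaddition of a nitrile sulfide to an alkene would be about -44 kcal/mol in place of -33.6 kcal/mol. At ωB97M-V/def2-TZVP the median reaction energy for the azide-tetrazole ring closure would be about -5 kcal/mol in place of +0.9 kcal/mol, so over half of the steps counted for it are downhill, not uphill.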